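`CS[C:1](=[S:3])[O:9][CH2:8][C@H:4](C)c1ccccc1`

Study notes on one elimination step. C4 carries a methyl group, a phenyl ring and H4. Next to it sits C8, a methylene carbon bound to O9. O9 in turn sits on C1, which is double-bonded to S3 and also holds a second sulfur with a methyl group on it.

The step as drawn: `CS[C:1](=[S:3])[O:9][CH2:8][C@H:4](C)c1ccccc1>>CS[C:1]([SH:3])=[O:9].C[C:4](c1ccccc1)=[CH2:8]`

The step drawn here, read from left to right, is a Chugaev elimination.

H4-S3 forms, H4-C4 breaks and C8-O9 breaks. C4-C8 gains double-bond character, O9-C1 rises to a double bond and C1-S3 drops to a single bond. S3, C1, O9, C8, C4 and H4 make up the ring of six atoms at the transition state.

The forecaster expected one stage, with no intermediate and no charges. The forecaster reasoned that a tertiary benzylic H4 would come loose easily. It thought that the soft polarizable S3 would take H4 readily. The unbranched C8 should hold on to O9 firmly. The forecaster expected C8-O9 to stretch only once H4 had largely shifted. So H4-S3 should form before C8-O9 breaks. The transition state should be central, with the hydrogen transfer ahead and C8-O9 only partly stretched. The forecaster judged that several bonds rearranging at once would make the step costly. It expected the weak carbon-sulfur double bond, the new carbon-oxygen double bond and the conjugated alkene to lower that cost.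

Now the path. For everything along it, unless something else is named, an energy here is an electronic energy at B3LYP-D3(BJ)/def2-SVP in the gas phase, and a barrier is counted from the minimum at the reactant end of the path. The bond orders are of Wiberg's kind, in the IAO basis.

Watch H4-S3, H4-C4 and C8-O9 on the climb: 50% into the stretch of the path in which the bonds change, the electronic energy at B3LYP-D3(BJ)/def2-SVP in the gas phase stands at 32.2 kcal/mol above the minimum at the reactant end of the path; H4-S3 is 1.96 Å long (bond order 0.14), H4-C4 is 1.12 Å long (0.75), C8-O9 is 1.73 Å long (0.70). The forecast that C8-O9 would stretch only once H4 had largely shifted does not hold.

Where does the transition state lie? The transition state lies at 68% of the stretch of the path in which the bonds change. The blind forecast that the transition state would be central holds: the three forming and breaking bonds have made 44% of their change in bond order at the transition state, on average: by that measure (under 40% early, over 60% late) it is central; where it lies on the way, in per cent of the stretch, is another measure.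

How high is the climb? The calculation gives a 43.5 kcal/mol barrier in electronic energy above the minimum at the reactant end of the path at ωB97M-V/def2-TZVP//B3LYP-D3(BJ)/def2-SVP in the gas phase. Beside it stands a 37.9 kcal/mol barrier in electronic energy above the minimum at the reactant end of the path at B3LYP-D3(BJ)/def2-SVP in the gas phase. The blind forecast of 31.0 kcal/mol for the barrier in electronic energy above the minimum at the reactant end of the path at B3LYP-D3(BJ)/def2-SVP in the gas phase came out 6.9 kcal/mol too low.

Do the bonds change together or one after the other? Along the path H4-C4 and H4-S3 change together. The blind forecast that the path would run in one stage holds: along the path the bonds change in one stage.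

On C8-O9: C8-O9 is further along than H4-S3 at the transition state. Likewise, at the transition state, H4-C4 is less advanced than C8-O9. The forecast that the hydrogen transfer would be ahead at the transition state does not hold. As to the sequence, the blind forecast that H4-S3 would change before C8-O9 along the path is one that the numbers lean against: they put C8-O9 ahead, though not by enough on every measure for a firm call.

The same three bonds, H4-S3, H4-C4 and C8-O9, once more: 98% into the stretch of the path in which the bonds change, the electronic energy at B3LYP-D3(BJ)/def2-SVP in the gas phase stands at 18.3 kcal/mol above the minimum at the reactant end of the path; H4-S3 is 1.36 Å long (bond order 0.91), H4-C4 is 1.98 Å long (0.04), C8-O9 is 2.31 Å long (0.05).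

At 98% of that stretch the path is not yet at its end: the energy there lies 16.4 kcal/mol above the minimum at the product end of the path. The calculation finds a 1.9 kcal/mol reaction energy in electronic energy between the minima at the two ends of the path at B3LYP-D3(BJ)/def2-SVP in the gas phase.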